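I start where the forecaster started, with nothing but the structures. The reactant is `C=CCC[S@](C)=O`. With labels it reads `C=C[CH2:7][CH2:8][S@:2](C)=[O:4]`. The products are `C=CC=C` and `CSO`.

I read off what must happen. H7 sits on C7. C7 is joined to C8, and C8 is joined to S2. S2 carries O4 and a methyl group. In the products the former H7 sits on O4. So H7-O4 forms. H7-C7 breaks. C8-S2 breaks. C7-C8 rises to a double bond, and S2-O4 drops to a single bond. C7 also carries a vinyl group, so the hydrocarbon product is a diene. That much is drawn. I commit to it and move on.

Now the forecast. The forecaster pictured O4 reaching over for H7 while sulfur departs from C8 in the same motion. It reasoned that the vinyl group on C7 makes the departing hydrogen allylic. The forecaster argued that whatever character develops at C7 would spread into the neighbouring double bond. The barrier was therefore expected to lie under that of a plain alkyl analogue. That was the route to its guess for the barrier.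

Then the geometry. The forecaster thought that the bond from carbon to sulfur is long and weak, and it reasoned that the departing sulfur fragment is well stabilised. So this bond was expected to be clearly stretched at the saddle point. The bond from C7 to hydrogen should be only moderately extended, with the hydrogen expected to be still on its way to oxygen. The forecaster judged that the saddle point would be central, because it thought the bond stretching would be considerable.

That is the forecast. I leave it there and go through the calculation, one item at a time.

I take the hydrogen to begin with. I need a reference length. The optimised reactant has an H7-C7 distance of 1.10 Å at the reactant end of the path. At the saddle point I find an H7-C7 distance of 1.34 Å at the transition state. On this length, the forecast of 1.38 Å for H7-C7 is 0.04 Å longer than the calculated value and counts as a hit.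

The other side of the hydrogen belongs here too. The oxygen end shows an H7-O4 distance of 1.28 Å. Once the transfer is over, the structure has an H7-O4 distance of 0.97 Å at the product end of the path.

Next the sulfur. The starting structure gives a C8-S2 distance of 1.86 Å at the reactant end of the path. The computed saddle point has a C8-S2 distance of 2.32 Å at the transition state. The forecast of 2.30 Å for C8-S2 is 0.02 Å shorter than the calculated value and counts as a hit.

How do the four atoms H7, C7, C8 and S2 lie? The geometry has an angle H7-C7-C8-S2 of 0° at the transition state.

What moves at the top? The frequency analysis gives a single imaginary frequency of 1158i cm-1. Within that mode, H7-O4 makes up 51% of the stretching of the three forming and breaking bonds in the imaginary mode, and H7-C7 makes up 49% of the stretching of the three forming and breaking bonds in the imaginary mode. For the sulfur bond, C8-S2 makes up 0% of the stretching of the three forming and breaking bonds in the imaginary mode.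

Now I want to know how far each bond has come. A word on the measure: the charges are IAO charges and the bond orders are of Wiberg's kind, in the IAO basis, at B3LYP-D3(BJ)/def2-SVP. Bond by bond: H7-O4 has made 50% of its change in bond order at the transition state, and H7-C7 has made 52% of its change in bond order. For the third bond, C8-S2 has made 44% of its change in bond order. The carbon-carbon link shows a bond order of 1.31 for C7-C8. Over the set, the three forming and breaking bonds have made 49% of their change in bond order on average. The same analysis yields a synchronicity of 0.95 at the transition state. As for the path itself, the path has a single stage. Where the saddle point sits along it: the blind forecast that the transition state would be central holds: the saddle point is central.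

A look at the charges. Sulfur carries a charge of 1.04 e on S2 at the reactant end of the path and then a charge of 0.68 e on S2 at the transition state. Oxygen carries a charge of -0.88 e on O4 at the reactant end of the path and then a charge of -0.69 e on O4 at the transition state.

Only the energies remain. The convention comes before them: unless something else is named, an energy here is an electronic energy at ωB97M-V/def2-TZVP on geometries from B3LYP-D3(BJ)/def2-SVP in the gas phase, and a barrier is counted from the minimum at the reactant end of the path. From end to end I get an 8.7 kcal/mol reaction energy in electronic energy between the minima at the two ends of the path at ωB97M-V/def2-TZVP//B3LYP-D3(BJ)/def2-SVP in the gas phase. The climb to the saddle point comes out as a barrier of 32.3 kcal/mol in electronic energy above the minimum at the reactant end of the path at ωB97M-V/def2-TZVP//B3LYP-D3(BJ)/def2-SVP in the gas phase. Against that number, the blind forecast of 26.0 kcal/mol for the barrier in electronic energy above the minimum at the reactant end of the path at ωB97M-V/def2-TZVP//B3LYP-D3(BJ)/def2-SVP in the gas phase lies 6.3 kcal/mol under the calculated value.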